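In the nitrone `C/[N+:1]([O-:3])=[CH:9]/c1ccc(F)cc1`, C9 carries one hydrogen and a para-fluorophenyl group, and N1 carries a methyl group. The partner `C[C:5]1=[CH:4]C1` is a three-membered carbon ring with its double bond between C5 and C4: C5 carries a methyl group, C4 carries one hydrogen, and the remaining ring atom is a methylene. The whole step reads `C/[N+:1]([O-:3])=[CH:9]/c1ccc(F)cc1.C[C:5]1=[CH:4]C1>>C[N:1]1[O:3][C@:5]2(C)C[C@@H:4]2[C@@H:9]1c1ccc(F)cc1`. The step drawn here, read from left to right, is a 1,3-dipolar cycloaddition of a nitrone to an alkene. The group on the reacting carbon of the ring sits under the dipole's middle atom, and the ring that holds the reacting double bond points away from that atom. The dipole is the chain of C9, N1 and O3, with the formal positive charge on N1 and the formal negative charge on O3. Two bonds form: C9-C4 joins the carbon bearing the aryl group to the ring carbon bearing the hydrogen, and O3-C5 joins the oxygen to the ring carbon bearing the methyl group. C9-N1 drops to a single bond, and C4-C5 drops to a single bond. The product `C[N:1]1[O:3][C@:5]2(C)C[C@@H:4]2[C@@H:9]1c1ccc(F)cc1` has no formal charges. It holds a five-membered ring of N1, O3, C5, C4 and C9, fused along C4-C5 to the three-membered carbon ring. In this product, C5 carries oxygen, its methyl group and two ring carbons, with no hydrogen, while C9 carries nitrogen, the aryl group, C4 and one hydrogen. The drawing of the product fixes the configuration at C5, C4 and C9. The barriers told here are electronic energies, all at B3LYP-D3(BJ)/def2-SVP; nothing was optimised in a solvent model: the gas-phase geometries are kept, and the energy in such a model is computed on them as they are; as its zero a barrier has the separated molecules. This step's barrier is 5.0 kcal/mol in the gas phase and 7.3 kcal/mol in a conductor-like polarizable continuum model of acetonitrile, a shift of +2.3 kcal/mol with the change of medium. Across the 489 steps counted in this class, the median shift of the barrier is +3.0 kcal/mol; eight of ten lie between +1.6 kcal/mol and +4.4 kcal/mol; this step does not belong to those counted and lies within that span. With a further step of the class in view, the class's rule gives that step's barrier in the conductor-like model of acetonitrile as the one in the gas phase plus 3.0 kcal/mol; the margin on that is 1.4 kcal/mol, the span's greatest distance from the median; the margin takes up the spread of the shift: how near a continuum model comes to a real solvent is another matter. With this step's own numbers the rule reads 5.0 kcal/mol plus 3.0 kcal/mol, or 8.0 kcal/mol, and the calculation in the conductor-like model of acetonitrile has 7.3 kcal/mol, a distance of 0.7 kcal/mol, inside the margin; without the 3.0 kcal/mol of the rule the gap is 2.3 kcal/mol.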